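`C/[C:7](=[N:8]\C1CC1)[N-:3][N+:2]#[C:1]c1ccccc1Cl`

One group changes between our two structures, the group on C1: 2-chlorophenyl in one member, tert-butyl in the other. The methyl on C7 and the cyclopropyl on N8 stay as they are in both. Let us put the 2-chlorophenyl member on the board, `C/[C:7](=[N:8]\C1CC1)[N-:3][N+:2]#[C:1]c1ccccc1Cl>>C[c:7]1[n:8](C2CC2)[c:1](-c2ccccc2Cl)[n:2][n:3]1`, and next to it the reactant of the tert-butyl member, `C/C(=N\C1CC1)[N-][N+]#CC(C)(C)C`.

We walk along the chain of the reactant: C1 carries the varied group, a triple bond runs from C1 to N2, N2 bears the formal plus charge, N3 the formal minus charge, and a double bond joins C7 to N8. Now we look across to the product. C1-N8 forms, and that is the one new bond drawn. The product holds a five-membered ring with three nitrogens and two carbons. C1-N2 is drawn triple in the reactant and as a ring bond in the product. The varied group sits directly on an atom that gains a bond.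

Three questions go on the board. How high is the barrier in each member? What charges sit on the two atoms of the new bond at the transition state? Where does each step end?

Let us fix our terms for the energies: unless the sentence names something else, read every energy as electronic energy at ωB97M-V/def2-TZVP on geometries from B3LYP-D3(BJ)/def2-SVP in the gas phase and every barrier as measured from the reactant at its lowest located minimum. Swapping the group on C1, from the 2-chlorophenyl member to the tert-butyl member the barrier in electronic energy above the reactant at its lowest located minimum at ωB97M-V/def2-TZVP//B3LYP-D3(BJ)/def2-SVP in the gas phase goes down by 2.0 kcal/mol, from 4.8 kcal/mol to 2.8 kcal/mol.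

Now we turn to the two transition states, and we fix our terms for the charges too: charges are IAO charges and bond orders are Wiberg bond orders in the IAO basis, at B3LYP-D3(BJ)/def2-SVP. As for their position on the path, the transition state is early in both members. The varied group stands on C1. What charge sits on that atom? The two saddle points carry C1 with a charge of 0.13 e at the transition state of the 2-chlorophenyl member and C1 with a charge of 0.11 e at the transition state of the tert-butyl member. The partner atom of the new bond is N8, and we ask the same question there. The charge on N8 at the transition state of the 2-chlorophenyl member, -0.33 e, and that at the transition state of the tert-butyl member, -0.35 e, are about the same.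

Now we go to the end of the step, the finished ring. Here the reaction energy in electronic energy between the reactant and the product, each at its lowest located minimum at ωB97M-V/def2-TZVP//B3LYP-D3(BJ)/def2-SVP in the gas phase for the tert-butyl member, -58.7 kcal/mol, is higher than that for the 2-chlorophenyl member, -62.9 kcal/mol. For a second view of the two barriers, the barrier in electronic energy above the reactant at its lowest located minimum at B3LYP-D3(BJ)/def2-SVP in the gas phase for the 2-chlorophenyl member, 5.9 kcal/mol, is higher than that for the tert-butyl member, 4.3 kcal/mol.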